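`CN(C)C(=O)[CH:8]=[CH2:5].C[C:4](=[O:1])[O:3][OH:2]>>CN(C)C(=O)[C@H:8]1[CH2:5][O:2]1.C[C:4]([OH:1])=[O:3]`

`CC(C)(C)[CH:8]=[CH2:5].C[C:4](=[O:1])[O:3][OH:2]>>CC(C)(C)[C@@H:8]1[CH2:5][O:2]1.C[C:4]([OH:1])=[O:3]`

One class holds both reactions shown: taken from left to right as drawn, either one is an epoxidation of an alkene by a peracid (the Prilezhaev reaction).

One group differs and nothing else: the dimethylcarbamoyl member has a dimethylcarbamoyl group on C8, the tert-butyl member a tert-butyl group there. Left-hand side of each: a terminal alkene with the double bond C5-C8, C5 being the methylene end, plus peracetic acid, where C4 bears a doubly bonded O1 and a singly bonded O3, O3 is bonded to O2, and O2 to H2. Right-hand side of each: an epoxide and acetic acid. The epoxide is a three-membered ring. Its ring atoms are C5, C8 and O2. For both members, C5-O2, C8-O2 and H2-O1 are the new bonds; O2-H2 and O2-O3 are gone. C5-C8 drops to a single bond, C4-O1 drops to a single bond, and O3-C4 rises to a double bond. Now the group's position: directly on C8 on both sides, so on an atom whose bonds change. On the left C8 is an alkene carbon; on the right it is a ring carbon bonded to O2. The atom attached to C8 is a carbonyl carbon in the dimethylcarbamoyl member and a quaternary carbon in the tert-butyl member.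

Which member has the lower, that is the more negative, reaction energy is said only for differences above 1.0 kcal/mol; one definition serves both members: right-hand side less left-hand side, taken between the separate, relaxed molecules of the two sides; what is compared throughout is the electronic reaction energy in the gas phase; reactants and products keep the structures optimised at B3LYP-D3(BJ)/def2-SVP, at whichever level their energy is computed.

At B3LYP-D3(BJ)/def2-SVP, -45.5 kcal/mol is computed as the reaction energy of the dimethylcarbamoyl member, -49.1 kcal/mol as that of the tert-butyl member; the difference comes to 3.6 kcal/mol, and the lower value belongs to the tert-butyl member.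

The dimethylcarbamoyl member has a reaction energy of -47.8 kcal/mol at ωB97M-V/def2-TZVP, the tert-butyl member one of -50.5 kcal/mol, so that the tert-butyl member lies 2.7 kcal/mol lower.

Run the tert-butyl member's reaction forwards and the dimethylcarbamoyl member's backwards, on paper: the energy of that exchange is the tert-butyl member's reaction energy less the dimethylcarbamoyl member's.

As the level changes, the dimethylcarbamoyl member's reaction energy shifts by -2.3 kcal/mol, the tert-butyl member's by -1.4 kcal/mol; the difference was -3.6 kcal/mol and becomes -2.7 kcal/mol: a change of 0.9 kcal/mol.

For 756 counted pairs from 492 reactions of the class, the median shift of a reaction energy is 1.8 kcal/mol in size, the median change of a difference 0.2 kcal/mol; eight in ten differences change by 0.5 kcal/mol or less; a lower member can be named at B3LYP-D3(BJ)/def2-SVP in 418 pairs: at ωB97M-V/def2-TZVP the same member is lower in 390, the other in none, and the call is too close in 28; this pair was itself counted for the class.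

If a pair is a new one of this class, the difference at B3LYP-D3(BJ)/def2-SVP serves as the estimate at ωB97M-V/def2-TZVP, to within 0.5 kcal/mol eight times out of ten; in 390 of the 418 ranked pairs the lower member stays the same; a difference changes by 0.2 kcal/mol in the median, a reaction energy on its own shifts by 1.8 kcal/mol: at least twice as much; the 0.5 kcal/mol reflects how the differences scatter, not how accurate either level is.

This pair: a change of 0.9 kcal/mol in the difference, outside the 0.5 kcal/mol that covers eight pairs in ten; at B3LYP-D3(BJ)/def2-SVP as at ωB97M-V/def2-TZVP, the lower reaction energy belongs to the tert-butyl member.

How often such an estimate holds was counted on some computed cases of the class; for further cases it may hold less often.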